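What can be read off the structures before any energy is asked for? The azide `N#CC[N:4]=[N+:6]=[N-:3]` carries a cyanomethyl group on N4; N6 sits in the middle of the three nitrogens and N3 is the free end. The alkene `[CH2:9]=[C:2](C)[N+](=O)[O-]` has a methyl group and a nitro group on C2, while C9 is a plain methylene end. In the product `C[C@@:2]1([N+](=O)[O-])[CH2:9][N:4](CC#N)[N:6]=[N:3]1` the two new bonds are N4-C9 and N3-C2, so the substituted nitrogen is joined to the methylene carbon and the terminal nitrogen to the carbon that bears the nitro and methyl groups. C9-C2 drops to a single bond, and so does N4-N6. The product ring, as drawn, holds three nitrogens and two carbons. At the saddle point the reacting atoms form a ring of five atoms.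

A sceptic now asks what a barrier for this step means. From which zero is it counted, and on whose geometries? The convention has to be fixed here: the level is B3LYP-D3(BJ)/def2-SVP in the gas phase and the energies are given in electronic energy, unless something else is named; a barrier is counted from the separated molecules. The saddle point and the minima on both sides were optimised at this level, and every other level is a single point on those structures.

How much does the number depend on the level that is named beside it? Take the shifts in turn. With the one functional and its two basis sets, going from B3LYP-D3(BJ)/def2-SVP to M06-2X/6-311+G(d,p)//B3LYP-D3(BJ)/def2-SVP, in electronic energy in the gas phase, raises the barrier, counted from the separated molecules, by 3.6 kcal/mol, and going from B3LYP-D3(BJ)/def2-SVP to M06-2X/def2-TZVP//B3LYP-D3(BJ)/def2-SVP, in electronic energy in the gas phase, raises the barrier, counted from the separated molecules, by 7.4 kcal/mol. What of the next level? Here going from B3LYP-D3(BJ)/def2-SVP to ωB97M-V/def2-TZVP//B3LYP-D3(BJ)/def2-SVP, in electronic energy in the gas phase, raises the barrier, counted from the separated molecules, by 5.5 kcal/mol. The remaining pair again differs in basis set: going from B3LYP-D3(BJ)/def2-SVP to ωB97X-D/6-311+G(d,p)//B3LYP-D3(BJ)/def2-SVP, in electronic energy in the gas phase, raises the barrier, counted from the separated molecules, by 4.9 kcal/mol, and going from B3LYP-D3(BJ)/def2-SVP to ωB97X-D/def2-TZVP//B3LYP-D3(BJ)/def2-SVP, in electronic energy in the gas phase, raises the barrier, counted from the separated molecules, by 8.2 kcal/mol.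

Which barriers, then, stand behind these shifts? In the calculation, keeping the structures of the saddle point and of the minima on both sides as B3LYP-D3(BJ)/def2-SVP gave them, the barrier in electronic energy above the separated molecules in the gas phase is 11.3 kcal/mol at B3LYP-D3(BJ)/def2-SVP, 14.9 kcal/mol at M06-2X/6-311+G(d,p), 18.7 kcal/mol at M06-2X/def2-TZVP, 16.8 kcal/mol at ωB97M-V/def2-TZVP, 16.2 kcal/mol at ωB97X-D/6-311+G(d,p) and 19.5 kcal/mol at ωB97X-D/def2-TZVP.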